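How far along its path does the saddle point of this step lie, and where does that place the step among its like?

At the reactant end of the path, before any bond has started to change, the molecule is `FC(F)(F)[C:3]([CH2:1][C@@H:2](c1ccccc1)[CH:5]=[CH2:8])=[CH2:7]`. At the other end of the path stands `FC(F)(F)[C:3](=[CH2:1])[CH2:7][CH2:8]/[CH:5]=[CH:2]\c1ccccc1`. The step drawn here, read from left to right, is a Cope rearrangement.

The reactant holds a chain of six carbons, running C7, C3, C1, C2, C5, C8. Both ends of this chain are methylene carbons, and each is doubly bonded to its neighbour: C7 to C3, and C8 to C5. The two alkene units are linked through the single bond C2-C1, in the middle of the chain. C1 is a methylene carbon. C2 carries one hydrogen and is the stereocentre of the molecule as drawn.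

Two of the six chain atoms bear a group. The trifluoromethyl group stands on C3, the inner carbon of one alkene unit, and the phenyl ring stands on C2, next to the other alkene unit. C5 carries one hydrogen. C1 lies between the two carbons that bear the groups, bonded to each of them.

One bond forms and one breaks. C8-C7 forms and joins the two ends of the chain, and C2-C1 breaks in the middle of it. Both double bonds move along the chain: C5-C2 rises to a double bond while C8-C5 drops to a single bond, and C1-C3 rises to a double bond while C3-C7 drops to a single bond.

The product therefore has a new chain, running C1, C3, C7, C8, C5, C2. C1 is now a terminal methylene carbon, doubly bonded to C3, which still bears the trifluoromethyl group. C7 and C8 are two linked methylene carbons. C2 is now an alkene carbon with the phenyl ring and one hydrogen, and it is a stereocentre no more. Across C5-C2 the phenyl ring and C8 are drawn cis. The bonds within the phenyl ring and the trifluoromethyl group stay as they are.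

At the saddle point the reacting atoms C1, C2, C5, C8, C7 and C3 form a ring of six atoms, in the shape of a boat.

Energies are electronic, at B3LYP-D3(BJ)/def2-SVP in the gas phase, counted from the minimum at the reactant end of the path; how far a bond has come means the share made of its change in Wiberg bond order between the path's two ends. This step's barrier is 35.9 kcal/mol and its reaction energy -4.4 kcal/mol. At the saddle point C8-C7 measures 2.28 Å (bond order 0.35) and C2-C1 measures 2.24 Å (bond order 0.39). At the saddle point the two forming and breaking bonds have come 48% of their way on the mean; its class, 509 steps computed alike, has a median of 49%, with eight of ten from 47% to 53%: this step lies at the lower edge of that span, within a point of its end. Up to a reaction energy of -2.0 kcal/mol, their median, these steps make up the half with the lower reaction energies, with saddle points at a median of 48%; the other half at 50%: in this class the bonds have come less far at the saddle points of the steps with the lower reaction energies; this step is of the half with the lower reaction energies. Its class beside two others computed alike, in the order of their median reaction energies; each gives that median and the median of how far the bonds have come at the saddle points: a 1,3-dipolar cycloaddition of a diazo compound to an alkyne, 233 steps: -44.0 kcal/mol, 27%; a retro-Diels-Alder loss of an alkene from a bicyclooctadiene to an arene, 43 steps: -10.3 kcal/mol, 50%; this step's class, 509 steps: -2.0 kcal/mol, 49%. A next step of this step's class has 4 points to allow for around the class's median: eight of ten or more of its steps keep within that; less far the lower that next step's reaction energy. With the geometries unchanged, a better level, ωB97M-V/def2-TZVP, gives this step a barrier of 44.4 kcal/mol.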